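Which bonds have to be made and broken in `CC(=O)O[CH2:8][C:2]1([N+:3](=[O:1])[O-:4])CCCC1>>CC(=O)O[CH:8]=[C:2]1CCCC1.[N:3](=[O:1])[OH:4]`?

The step drawn here, read from left to right, is a five-centre loss of nitrous acid from a nitroalkane.

H8-O4 forms, while C8-H8 and C2-N3 break. The reactant is one neutral molecule built on a five-membered carbocycle. One carbon of that ring is C2, and its four neighbours are N3 of the nitro group, C8 and two ring methylene carbons. N3 carries a formal positive charge, a double bond to O1 and a single bond to O4, and O4 carries the formal negative charge. C8 is a methylene carbon outside the ring: besides C2 it bears H8, a second hydrogen and the oxygen of an acetate ester group. Along the chain from C8 through C2 and N3 to O4, three bonds separate the carbon that gives up H8 from the oxygen that takes it. In the first product, C8-C2 rises to a double bond exocyclic to the ring, and C8 now bears the ester oxygen and one hydrogen. The second product is neutral nitrous acid, with the former H8 on O4.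

Both barriers are electronic energies in the gas phase, counted from the reactant at its lowest located minimum, on geometries from B3LYP-D3(BJ)/def2-SVP. The barrier of this step: 43.9 kcal/mol at B3LYP-D3(BJ)/def2-SVP; 41.9 kcal/mol at B3LYP-D3(BJ)/def2-TZVP; the move, -2.0 kcal/mol. In its class 94 steps are computed alike, median move -1.6 kcal/mol; eight of ten of those steps lie between -2.5 kcal/mol and -0.7 kcal/mol: this step lies inside that span. The barrier at B3LYP-D3(BJ)/def2-TZVP of a next step computed alike is estimated by its barrier at B3LYP-D3(BJ)/def2-SVP with the class's median added, give or take 0.9 kcal/mol: no fewer than eight of ten counted steps lay within the allowance. By themselves this step's two barriers differ by 2.0 kcal/mol; the median puts the sum at 42.3 kcal/mol, a distance of 0.4 kcal/mol: within the allowance. This step is not among the 94 steps counted.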